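`O=c1o[cH:8][cH:4][cH:3][c:6]1F.C[C:5]#[C:1]c1ccccc1`

Fluorine sits on C6 of the ring in `O=c1o[cH:8][cH:4][cH:3][c:6]1F`, next to the carbonyl carbon, and the ring oxygen sits on C8. In `C[C:5]#[C:1]c1ccccc1`, a methyl group stands on C5 and a phenyl group on C1 of the triple bond. The reaction as drawn is `O=c1o[cH:8][cH:4][cH:3][c:6]1F.C[C:5]#[C:1]c1ccccc1>>C[C:5]1=[C:1](c2ccccc2)[C@@H:8]2OC(=O)[C@@:6]1(F)[CH:3]=[CH:4]2`. The step drawn here, read from left to right, is a Diels-Alder reaction of a 2-pyrone with an alkyne. Two bonds form, C6-C5 and C8-C1. C3-C4 rises to a double bond, C6-C3 and C4-C8 drop to single bonds, and the triple bond C5-C1 is drawn as a double bond in the bicyclic lactone.

From these structures alone, the forecaster mistakenly thought that the ring oxygen would make C8 the electron-rich end and that the carbonyl group would make C6 the electron-poor end; in fact each group acts on the far end of the diene, the ring oxygen donating to C6 and the carbonyl group withdrawing from C8. The forecaster expected an electrophile to bond to C5 because the phenyl group would delocalize the positive charge left on C1. Pairing these ends on that mistaken view of the pyrone, C6-C5 should change before C8-C1. The forecaster reasoned that bending the alkyne and giving up the delocalization of the ring would cost energy, and that counting from the preformed complex would push the barrier upward. The transition state should be central, with both new bonds partly formed. The path should run in a single stage with no shelf.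

Now to the path itself. Unless something else is named, an energy here is an electronic energy at B3LYP-D3(BJ)/def2-SVP in the gas phase, and a barrier is counted from the complex of the two partners. The bond orders are of Wiberg's kind, in the IAO basis. The bonds to watch are C6-C5 and C8-C1: at 26% of the stretch of the path in which the bonds change the electronic energy at B3LYP-D3(BJ)/def2-SVP in the gas phase is 25.9 kcal/mol above the complex of the two partners, with C6-C5 at 2.39 Å (bond order 0.16), C8-C1 at 2.37 Å (0.17).

Where does the transition state lie? The transition state lies at 41% of the stretch of the path in which the bonds change. The blind forecast that the transition state would be central does not hold: the two forming bonds have made 34% of their change in bond order at the transition state, on average: by that measure (under 40% early, over 60% late) it is early; where it lies on the way, in per cent of the stretch, is another measure.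

How high is it? The calculation finds a barrier in electronic energy above the complex of the two partners at ωB97M-V/def2-TZVP//B3LYP-D3(BJ)/def2-SVP in the gas phase that comes to 29.9 kcal/mol, beside a barrier in electronic energy above the complex of the two partners at B3LYP-D3(BJ)/def2-SVP in the gas phase that comes to 28.5 kcal/mol. The blind forecast of 27.0 kcal/mol for the barrier in electronic energy above the complex of the two partners at B3LYP-D3(BJ)/def2-SVP in the gas phase came out 1.5 kcal/mol too low, which counts as a hit.

Do C6-C5 and C8-C1 change together or one after the other? C6-C5 is half changed at 54% of the stretch of the path in which the bonds change, and C8-C1 is half changed at 51% of that stretch. C8-C1 and C6-C5 are about equally far along at the transition state. The blind forecast that C6-C5 would change before C8-C1 along the path has the numbers leaning against it: they put C8-C1 slightly ahead, though not by enough on every measure for a firm call. Across the stretch as a whole, the forecast that the path would run in one stage holds: along the path the bonds change in one stage.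

Then, for C6-C5 and C8-C1, at 74% of the stretch of the path in which the bonds change the electronic energy at B3LYP-D3(BJ)/def2-SVP in the gas phase is 9.7 kcal/mol above the complex of the two partners, with C6-C5 at 1.91 Å (bond order 0.70), C8-C1 at 1.78 Å (0.80). The point at 74% of that stretch is not the path's end: its energy stands 34.8 kcal/mol above the minimum at the product end of the path. The calculation gives a -25.1 kcal/mol reaction energy in electronic energy between the minima at the two ends of the path at B3LYP-D3(BJ)/def2-SVP in the gas phase.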